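In the reactant `[H]/N=[C:3](/C)[C@H:7](C)/[N:9]=[NH+:1]\[NH-:5]`, C3 is the carbon of an imine: it carries a methyl group, a doubly bonded nitrogen with its hydrogen, and C7 as its third neighbour. C7 is a stereocentre that carries a hydrogen, a second methyl group and N9. N9 is doubly bonded to N1, which bears a hydrogen and a positive formal charge, and N1 is singly bonded to N5, which bears a hydrogen and a negative formal charge. A chain of five atoms thus runs from C3 through C7, N9 and N1 to N5, and the two formal charges sit on neighbouring atoms at its end. The product is `[H]/N=[C:3](/C)[NH:5][NH:1]/[N:9]=[CH:7]/C`. In it C3 still carries its methyl group and its imine nitrogen, but its other neighbour is N5. C7 has kept its hydrogen and its methyl group, and the formal charges are gone.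

Read as bond changes, N5-C3 is the new bond and C3-C7 breaks. C7-N9 rises to a double bond and N1-N9 drops to a single bond. N5 and C3 stand at the two ends of the chain of the reactant, so the new bond closes a ring, and the reacting atoms form a ring of five atoms at the transition state.

The path itself comes from the calculation. Unless something else is named, an energy here is an electronic energy at B3LYP-D3(BJ)/def2-SVP in the gas phase, and a barrier is counted from the minimum at the reactant end of the path. The charges are IAO charges and the bond orders are of Wiberg's kind, in the IAO basis. The atoms to look at on the path are N5 and C3, the two ends of the chain, and the bond C3-C7 beside them. In the calculation, at 5% of the stretch of the path in which the bonds change the electronic energy at B3LYP-D3(BJ)/def2-SVP in the gas phase is 19.2 kcal/mol above the minimum at the reactant end of the path, with N5-C3 at 2.38 Å (bond order 0.08), C3-C7 at 1.68 Å (0.87).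

How high does the path climb? The calculation gives a barrier of 40.8 kcal/mol in electronic energy above the minimum at the reactant end of the path at B3LYP-D3(BJ)/def2-SVP in the gas phase. A second method gives a barrier of 43.3 kcal/mol in electronic energy above the minimum at the reactant end of the path at ωB97M-V/def2-TZVP//B3LYP-D3(BJ)/def2-SVP in the gas phase.

Where does the transition state lie? The transition state comes at 43% of the stretch of the path in which the bonds change, and judged by how far the bond changes have come, the transition state is central. Along the path the bonds change in one stage. What do N5-C3 and C3-C7 show at the transition state? At 43% of the stretch of the path in which the bonds change the electronic energy at B3LYP-D3(BJ)/def2-SVP in the gas phase is 40.8 kcal/mol above the minimum at the reactant end of the path, with N5-C3 at 2.01 Å (bond order 0.45), C3-C7 at 2.04 Å (0.47).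

Beyond the transition state, N5 and C3 are again the atoms to look at, with C3-C7 beside them. At 50% of the stretch of the path in which the bonds change the electronic energy at B3LYP-D3(BJ)/def2-SVP in the gas phase is 39.7 kcal/mol above the minimum at the reactant end of the path, with N5-C3 at 1.95 Å (bond order 0.54), C3-C7 at 2.10 Å (0.36). At 50% of that stretch the path is not yet at its end: the energy there lies 56.8 kcal/mol above the minimum at the product end of the path. The calculation gives a reaction energy in electronic energy between the minima at the two ends of the path at B3LYP-D3(BJ)/def2-SVP in the gas phase that comes to -17.1 kcal/mol.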